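The bonds to be made and broken carry their atom labels in the reaction `C[C:5](=[CH2:1])[CH-:7][N+:9]#[C:4]c1ccc(Br)cc1>>C[C:5]1=[CH:7][N:9]=[C:4](c2ccc(Br)cc2)[CH2:1]1`. As drawn, from left to right, this step is a 1,5-electrocyclisation of a C-vinyl nitrile ylide. The reactant is an open chain of five heavy atoms: C1, a terminal methylene carbon, is double-bonded to C5; C5 carries a methyl group and is singly bonded to C7; C7 bears one hydrogen and a formal negative charge and is bonded to N9; N9 carries a formal positive charge and is triply bonded to C4; and C4 carries a para-bromophenyl group. The one bond drawn as formed is C4-C1, which joins C4 to the methylene end, and no bond is drawn as broken. C5-C1 drops to a single bond, C7-C5 rises to a double bond, and C4-N9 passes from triple to double. What is new in the product is a five-membered ring with no formal charges: C4 now bears C1 as well as the bromophenyl group, and C1 is a ring methylene. Gas phase, electronic energies, barriers from the reactant at its lowest located minimum; the geometries come from B3LYP-D3(BJ)/def2-SVP. This step's barrier is 13.9 kcal/mol at B3LYP/def2-SVP and 12.8 kcal/mol at B3LYP-D3(BJ)/def2-SVP: it moves by -1.1 kcal/mol. Its class, 73 steps computed alike, has a median of -0.8 kcal/mol for that change, with eight of ten from -1.5 kcal/mol to -0.2 kcal/mol: this step lies inside that span. For a next step of this class computed alike, add the class's median to its barrier at B3LYP/def2-SVP and allow 0.7 kcal/mol either way for the barrier at B3LYP-D3(BJ)/def2-SVP: it held in eight of ten or more of these steps. If nothing is added, this step's barrier at B3LYP/def2-SVP is 1.1 kcal/mol off the one at B3LYP-D3(BJ)/def2-SVP; adding the median gives 13.1 kcal/mol and leaves 0.3 kcal/mol: within the allowance. This step belongs to the 73 steps counted.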